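The question is which bonds the step `C=C/[CH:1]=[N+:5](/C)[O-:7].C[C:9](C)=[N:3]CC#N>>C=C[C@@H:1]1[N:5](C)[O:7][N:3](CC#N)[C:9]1(C)C` has to change and how far its barrier depends on the kind of calculation. C1-C9 and O7-N3 are the two bonds to be made, while the double bonds C1-N5 and C9-N3 each drop to a single bond. As drawn, from left to right, this step is a 1,3-dipolar cycloaddition of a nitrone to an imine. This way round is one of two ways in which these two partners could add; calculation alone does not settle which way such partners take in an experiment. The nitrone carries a vinyl group and one hydrogen on C1, which is double-bonded to N5. N5 bears a methyl group and the formal positive charge, and O7, bonded to N5, bears the formal negative charge. In the imine, C9 bears two methyl groups and is double-bonded to N3, and N3 bears the cyanomethyl group. At the saddle point the reacting atoms form a ring of five atoms, in the exo arrangement. The product has a new five-membered ring of C1, N5, O7, N3 and C9, and it has no formal charges; C1 is now a stereocentre, and C9 is a quaternary carbon. Counted from the separated molecules: electronic energies, gas phase, geometries from B3LYP-D3(BJ)/def2-SVP throughout. 26.0 kcal/mol at B3LYP-D3(BJ)/def2-SVP, 30.5 kcal/mol at ωB97M-V/def2-TZVP: this step's barrier moves by +4.5 kcal/mol between the two. The median move among 65 steps of its class computed alike is +3.3 kcal/mol; eight of ten of those steps lie between +2.1 kcal/mol and +4.5 kcal/mol: this step lies at the upper edge of that span. What carries over to a next step computed alike is the barrier at B3LYP-D3(BJ)/def2-SVP plus the class's median, with an allowance of 1.2 kcal/mol, as an estimate of the barrier at ωB97M-V/def2-TZVP: in the class itself that held for eight of ten or more of the steps. With nothing added this step's barriers at B3LYP-D3(BJ)/def2-SVP and at ωB97M-V/def2-TZVP lie 4.5 kcal/mol apart; counting the median in, the sum is 29.3 kcal/mol, the distance 1.2 kcal/mol: within the allowance. This step is not among the 65 steps counted.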